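The ring of five atoms in which the bonds change can be read off the drawn step, `CCC[C:1]#[N+:9][N-:5]C.C[N:3]=[CH2:4]>>CCC[C:1]1=[N:9][N:5](C)[CH2:4][N:3]1C`. Three of its atoms, C1, N9 and N5, come from `CCC[C:1]#[N+:9][N-:5]C`; the other two, N3 and C4, come from `[CH2:4]=[N:3]C`. As drawn, from left to right, this step is a 1,3-dipolar cycloaddition of a nitrile imine to an imine. Two bonds form, C1-N3 and N5-C4, and they close the ring. As drawn, N3-C4 drops to a single bond, and C1-N9 goes from a triple to a double bond. The propyl chain on C1 and the methyl groups on N5 and N3 stand outside the ring and take no part in the drawn bond changes.

How high is the saddle point between the complex of the two partners and this ring? And is that height one number, or does it depend on the kind of energy quoted? Throughout, energies are given in electronic energy at ωB97M-V/def2-TZVP//B3LYP-D3(BJ)/def2-SVP in the gas phase and a barrier is counted from the complex of the two partners, unless something else is named.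

The bare electronic energy comes first: the step has a 9.3 kcal/mol barrier in electronic energy above the complex of the two partners at ωB97M-V/def2-TZVP//B3LYP-D3(BJ)/def2-SVP in the gas phase. With zero-point energy included, the step stands at a 9.5 kcal/mol barrier in electronic energy with zero-point energy above the complex of the two partners at ωB97M-V/def2-TZVP//B3LYP-D3(BJ)/def2-SVP in the gas phase. Going from electronic energy to electronic energy with zero-point energy at B3LYP-D3(BJ)/def2-SVP in the gas phase moves the barrier, counted from the complex of the two partners, by 0.2 kcal/mol: the two values count as about the same. Enthalpy comes next, with an 8.4 kcal/mol barrier in enthalpy above the complex of the two partners at ωB97M-V/def2-TZVP//B3LYP-D3(BJ)/def2-SVP in the gas phase. Going from electronic energy to enthalpy at B3LYP-D3(BJ)/def2-SVP in the gas phase moves the barrier, counted from the complex of the two partners, by 0.9 kcal/mol: the two values count as about the same.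

The free energy of activation is the difference in Gibbs energy between the saddle point and its starting state, the quantity that a rate expression takes. In the harmonic treatment the calculation arrives at an 11.8 kcal/mol barrier in free energy (harmonic, 1 atm) above the complex of the two partners at ωB97M-V/def2-TZVP//B3LYP-D3(BJ)/def2-SVP in the gas phase. Going from electronic energy to free energy (harmonic, 1 atm) at B3LYP-D3(BJ)/def2-SVP in the gas phase raises the barrier, counted from the complex of the two partners, by 2.5 kcal/mol. Treating the low modes after Grimme gives a 10.9 kcal/mol barrier in free energy (low modes after Grimme, 1 atm) above the complex of the two partners at ωB97M-V/def2-TZVP//B3LYP-D3(BJ)/def2-SVP in the gas phase. Going from electronic energy to free energy (low modes after Grimme, 1 atm) at B3LYP-D3(BJ)/def2-SVP in the gas phase raises the barrier, counted from the complex of the two partners, by 1.6 kcal/mol. The other standard state gives an 11.8 kcal/mol barrier in free energy (harmonic, 1 M) above the complex of the two partners at ωB97M-V/def2-TZVP//B3LYP-D3(BJ)/def2-SVP in the gas phase in the harmonic treatment. Beside it stands a 10.9 kcal/mol barrier in free energy (low modes after Grimme, 1 M) above the complex of the two partners at ωB97M-V/def2-TZVP//B3LYP-D3(BJ)/def2-SVP in the gas phase.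

The step ends at the drawn product, `CCCC1=NN(C)CN1C`. The calculation finds a -55.5 kcal/mol reaction energy in electronic energy between the minima at the two ends of the path at B3LYP-D3(BJ)/def2-SVP in the gas phase. The step has a -61.4 kcal/mol reaction energy in electronic energy between the minima at the two ends of the path at ωB97M-V/def2-TZVP//B3LYP-D3(BJ)/def2-SVP in the gas phase.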